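The bonds to be made and broken are read from the two sides of `[N-:8]=[N+:2]=[O:1].CC(=O)OC[CH:5]=[C:9](C)C>>CC(=O)OC[C@H:5]1[N:8]=[N:2][O:1][C:9]1(C)C`. The step drawn here, read from left to right, is a 1,3-dipolar cycloaddition of nitrous oxide to an alkene. Two bonds form in this step, O1-C9 and N8-C5, and each joins an end of one molecule to an end of the other. O1-N2 drops to a single bond, and C9-C5 drops to a single bond. N8-N2 is drawn as a double bond on both sides of the arrow. Nitrous oxide, `[N-:8]=[N+:2]=[O:1]`, is a chain of three atoms linked by two double bonds. N2 carries the formal positive charge, N8 carries the formal negative charge, and O1 is drawn neutral. The two outer atoms, N8 and O1, each take up a new bond, whereas the central atom N2 takes up none. The alkene, `CC(=O)OC[CH:5]=[C:9](C)C`, is an acetate ester with a carbon-carbon double bond in its alcohol part. C5 bears one hydrogen and a methylene group, and that methylene group is attached to the ester oxygen. C9 bears two methyl groups and no hydrogen. The acetate group stands apart from the atoms that change and is drawn the same on both sides. The product, `CC(=O)OC[C@H:5]1[N:8]=[N:2][O:1][C:9]1(C)C`, holds a new ring of five atoms, made up of C5, N8, N2, O1 and C9, and it is drawn with no formal charges. C5 now bears N8 and is a stereocentre drawn with one configuration, and C9 now bears O1 beside its two methyl groups. Both barriers are electronic energies in the gas phase, counted from the separated molecules, on geometries from B3LYP-D3(BJ)/def2-SVP. The barrier of this step: 23.4 kcal/mol at B3LYP-D3(BJ)/def2-SVP; 29.2 kcal/mol at ωB97M-V/def2-TZVP; the move, +5.8 kcal/mol. Over 75 steps of the class, computed alike, that change has a median of +4.9 kcal/mol; its middle eight tenths run from +3.8 kcal/mol to +5.8 kcal/mol: this step lies at the upper edge of that span. Add the class's median to a barrier at B3LYP-D3(BJ)/def2-SVP: in eight of ten or more of these steps the sum lay within 1.1 kcal/mol of the barrier at ωB97M-V/def2-TZVP; on a next step of the class allow for as much. This step's own sum, 28.3 kcal/mol, misses its barrier at ωB97M-V/def2-TZVP by 0.9 kcal/mol: within the allowance.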